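`N#C[C:7]1=[CH:8][CH:9]=[CH:1]C1.N#C[CH:2]=[CH2:4]`

Let us start with the bonds. C7-C4 forms and C1-C2 forms; those are the two new bonds between the ring compound `N#C[C:7]1=[CH:8][CH:9]=[CH:1]C1` and the alkene `N#C[CH:2]=[CH2:4]`. Along with them, C7-C8 drops to a single bond, C9-C1 drops to a single bond, C4-C2 drops to a single bond, and C8-C9 rises to a double bond. What we end with is the bicycle `N#C[C@@:7]12C[C@@H:1]([CH:9]=[CH:8]1)[C@@H:2](C#N)[CH2:4]2`. C7 carries a cyano group and so does C2, and in the product these two carbons are not joined to each other: C7 is bonded to the methylene C4, and C2 to C1.

At the saddle point the reacting atoms form a ring of six atoms, and the approach we have is the endo one. The geometries, saddle point and minima alike, were optimised at B3LYP-D3(BJ)/def2-SVP; each further level is a single point on those geometries.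

Now we need a convention for energies: unless something else is named, an energy here is an electronic energy at B3LYP-D3(BJ)/def2-SVP in the gas phase, and a barrier is counted from the separated molecules. How high is the climb, and what does the reaction give back? We find a 12.2 kcal/mol barrier in electronic energy above the separated molecules at B3LYP-D3(BJ)/def2-SVP in the gas phase. On the product side there is a reaction energy of -22.9 kcal/mol in electronic energy between the separate, relaxed molecules of the two sides at B3LYP-D3(BJ)/def2-SVP in the gas phase.

How far does the number differ once we change the level? We begin with the other small basis set and get an 11.6 kcal/mol barrier in electronic energy above the separated molecules at B3LYP-D3(BJ)/6-31G(d)//B3LYP-D3(BJ)/def2-SVP in the gas phase. As for the shift, going from B3LYP-D3(BJ)/def2-SVP to B3LYP-D3(BJ)/6-31G(d)//B3LYP-D3(BJ)/def2-SVP, in electronic energy in the gas phase, moves the barrier, counted from the separated molecules, by 0.6 kcal/mol, which counts as about the same.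

Next, the triple-zeta basis set, where on the same geometries we obtain a 15.5 kcal/mol barrier in electronic energy above the separated molecules at B3LYP-D3(BJ)/def2-TZVP//B3LYP-D3(BJ)/def2-SVP in the gas phase. Against our starting level, going from B3LYP-D3(BJ)/def2-SVP to B3LYP-D3(BJ)/def2-TZVP//B3LYP-D3(BJ)/def2-SVP, in electronic energy in the gas phase, raises the barrier, counted from the separated molecules, by 3.3 kcal/mol. The reaction itself comes out with a reaction energy of -17.1 kcal/mol in electronic energy between the separate, relaxed molecules of the two sides at B3LYP-D3(BJ)/def2-TZVP//B3LYP-D3(BJ)/def2-SVP in the gas phase.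

Then we exchange the functional, and here we have an 11.6 kcal/mol barrier in electronic energy above the separated molecules at PBE0-D3(BJ)/def2-TZVP//B3LYP-D3(BJ)/def2-SVP in the gas phase. For this change, going from B3LYP-D3(BJ)/def2-SVP to PBE0-D3(BJ)/def2-TZVP//B3LYP-D3(BJ)/def2-SVP, in electronic energy in the gas phase, moves the barrier, counted from the separated molecules, by 0.6 kcal/mol, which counts as about the same. Between the two sides this gives a reaction energy of -28.7 kcal/mol in electronic energy between the separate, relaxed molecules of the two sides at PBE0-D3(BJ)/def2-TZVP//B3LYP-D3(BJ)/def2-SVP in the gas phase.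

One name is left on the board, and with it comes a 16.2 kcal/mol barrier in electronic energy above the separated molecules at ωB97M-V/def2-TZVP//B3LYP-D3(BJ)/def2-SVP in the gas phase. Its product side shows a reaction energy of -28.2 kcal/mol in electronic energy between the separate, relaxed molecules of the two sides at ωB97M-V/def2-TZVP//B3LYP-D3(BJ)/def2-SVP in the gas phase. And for the shift, going from B3LYP-D3(BJ)/def2-SVP to ωB97M-V/def2-TZVP//B3LYP-D3(BJ)/def2-SVP, in electronic energy in the gas phase, raises the barrier, counted from the separated molecules, by 4.0 kcal/mol.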